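Here is today's step, so look at it with me: `C[C@@H:9]1[C@H:1]([C:4](=O)O)[C@H:6]1N>>C[C@H:9]([C:4](=O)O)/[CH:1]=[CH:6]/N`. The forecaster thought this was a rearrangement of the ring and more than a simple cleavage.

What can you read off the drawing? C1, C6 and C9 make up a three-membered ring. C1 carries the carboxyl group through its carbon C4, C6 carries the amino group, and C9 carries the methyl group. In the product the ring is gone and C4 is bonded to C9. Two bonds break, C1-C4 and C6-C9, the new bond C9-C4 forms, and C1-C6 rises to a double bond.

Now follow the forecaster's charge flow. The forecaster reasoned that the amino group would donate its lone pair as C6-C9 stretched. C6 should then become the cation-like end of that bond, and C9 should become the anion-like end. The forecaster argued that the methyl group would do little for a carbanion on C9. The forecaster pictured the carboxyl carbon sliding over from C1 to C9, with the C1-C4 pair falling into the new double bond.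

What would all that cost? The forecaster judged that breaking a ring bond and moving that carbon would both have to be paid for, and it expected no help from any surroundings for the separating charges. At the saddle point the forecaster pictured C6-C9 as long, and it pictured the migrating carbon as bridging, with C1-C4 stretched and C9-C4 partly formed. The forecaster reasoned that both breaking bonds would be advanced while the new bond was still forming, and it concluded that the transition state would be central.

So let us turn to the calculation, and to energies. Unless something else is named, an energy here is an electronic energy at M06-2X/def2-TZVP on geometries from B3LYP-D3(BJ)/def2-SVP in the gas phase, and a barrier is counted from the minimum at the reactant end of the path. Compare the two ends of the path, and you get a reaction energy of -6.8 kcal/mol in electronic energy between the minima at the two ends of the path at M06-2X/def2-TZVP//B3LYP-D3(BJ)/def2-SVP in the gas phase. And how high is the pass between them? Keeping the structures of the saddle point and of the minima on both sides as B3LYP-D3(BJ)/def2-SVP gave them, the barrier in electronic energy above the minimum at the reactant end of the path in the gas phase is 72.8 kcal/mol at B3LYP-D3(BJ)/def2-SVP, 75.8 kcal/mol at ωB97M-V/def2-TZVP and 75.7 kcal/mol at M06-2X/def2-TZVP. The blind forecast of 50.0 kcal/mol for the barrier in electronic energy above the minimum at the reactant end of the path at M06-2X/def2-TZVP//B3LYP-D3(BJ)/def2-SVP in the gas phase came out 25.7 kcal/mol too low.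

What does the saddle point look like? The reacting atoms form a ring of four atoms there, and the structure has a single imaginary frequency of 582i cm-1. Which motion does that mode carry? Of the stretching of the three forming and breaking bonds in the imaginary mode, C9-C4 makes up 94%.

Take the breaking bonds one at a time. For the carboxyl carbon's old bond, the optimised structures have C1-C4 at 1.48 Å at the reactant end of the path and C1-C4 at 1.49 Å at the transition state. The forecast of 1.92 Å for C1-C4 came out 0.43 Å too long. Then the ring bond: you go from C6-C9 at 1.50 Å at the reactant end of the path to C6-C9 at 2.38 Å at the transition state. The forecast of 2.20 Å for C6-C9 came out 0.18 Å too short. The forming bond has C9-C4 at 1.83 Å and C9-C4 at 1.52 Å at the product end of the path.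

How far has each bond come? The bond orders are of Wiberg's kind, in the IAO basis and the charges are IAO charges, at B3LYP-D3(BJ)/def2-SVP. At the saddle point you find a bond order of 0.51 for C9-C4 at the transition state, a bond order of 0.90 for C1-C4 and a bond order of 0.27 for C6-C9. The remaining ring bond has a bond order of 1.19 for C1-C6. C6-C9 stands at 73% of its change in bond order, and C1-C4 stands at 10% of its change in bond order. C9-C4 stands at 54% of its change in bond order. The forecaster's guess that both breaking bonds would be advanced does not hold for C1-C4, which lags behind the new bond. The three forming and breaking bonds have made 46% of their change in bond order on average. The blind forecast that the transition state would be central holds: this is a central transition state.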